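Notes to self on the boat path of this sigmatropic shift, forecast against calculation.

The forecaster thought of the rearrangement of an allyl vinyl ether as soon as it saw the two structures. The starting material is `N#CC[C:2]([O:1][CH2:3][CH:8]=[CH2:7])=[CH2:5]` and the product is `N#CC[C:2](=[O:1])[CH2:5][CH2:7][CH:8]=[CH2:3]`. Reading the drawings: O1 links the vinyl carbon C2 to the allyl carbon C3, and C2 also carries the cyanomethyl group. O1-C3 breaks and C5-C7 forms. C2-O1 rises to a double bond, and so does C3-C8. C5-C2 drops to a single bond, and C8-C7 does likewise. The reacting atoms O1, C2, C5, C7, C8 and C3 close a ring of six atoms at the transition state, and the path looked at here is the boat.

Now the reasoning toward the guesses. The forecaster reasoned that the boat would suffer from eclipsing along the forming and breaking bonds. It thought that the staggered arrangement of a chair would be missing, so the barrier should come out above what a simple parent ether would need. The cyanomethyl group on C2 was expected to steady the negative character growing on O1. The forecaster judged that this help should stay small, since the cyano group was thought to act only through an intervening methylene. That is how the guess for the barrier came about.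

For the geometry, the forecaster argued that the other ring carbons carry no substituents, so the saddle point should look like that of the parent system. The breaking carbon-oxygen bond was expected to be stretched a good deal. The forming carbon-carbon bond was expected to remain long. For the position on the path, the forecaster reasoned that making a carbonyl group from an enol ether should release a lot of energy, and it concluded that the transition state would therefore be early.

On to the calculation, geometry before energy. The located saddle point has a single imaginary frequency of 408i cm-1, and the path has a single stage. For the new carbon-carbon bond the optimised structure has C5-C7 at 2.42 Å at the transition state, on the way to C5-C7 at 1.53 Å at the product end of the path. The blind forecast of 2.25 Å for C5-C7 at the transition state is 0.17 Å shorter than the calculated value. The ether bond starts with O1-C3 at 1.42 Å at the reactant end of the path and reaches O1-C3 at 1.99 Å at the transition state. For this distance, the forecast of 1.95 Å for O1-C3 is 0.04 Å shorter than the calculated value and counts as a hit.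

Next question for my own bookkeeping: how high is the climb? A note on conventions: unless something else is named, an energy here is an electronic energy at PBE0-D3(BJ)/def2-TZVP on geometries from B3LYP-D3(BJ)/def2-SVP in the gas phase, and a barrier is counted from the reactant at its lowest located minimum. Across the functionals tried, the barrier in electronic energy above the reactant at its lowest located minimum in the gas phase, always with the saddle point and the minima on both sides as optimised at B3LYP-D3(BJ)/def2-SVP, comes to 27.2 kcal/mol at B3LYP-D3(BJ)/def2-SVP, 29.8 kcal/mol at B3LYP/6-31G(d), 32.4 kcal/mol at ωB97X-D/6-311+G(d,p), 33.6 kcal/mol at ωB97X-D/def2-TZVP and 29.8 kcal/mol at PBE0-D3(BJ)/def2-TZVP. Regarding that last figure, the blind forecast of 33.0 kcal/mol for the barrier in electronic energy above the reactant at its lowest located minimum at PBE0-D3(BJ)/def2-TZVP//B3LYP-D3(BJ)/def2-SVP in the gas phase lies 3.2 kcal/mol over the calculated value. The other side of the profile is a -19.9 kcal/mol reaction energy in electronic energy between the separate, relaxed molecules of the two sides at PBE0-D3(BJ)/def2-TZVP//B3LYP-D3(BJ)/def2-SVP in the gas phase. I also checked a continuum: going from the gas phase to the SMD (solvation model based on density) continuum model of acetonitrile at B3LYP-D3(BJ)/def2-SVP, in electronic energy, moves the barrier, counted from the reactant at its lowest located minimum, by 0.2 kcal/mol, which counts as about the same.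

Last question: how far along are the bonds at the saddle point? A word on definitions: the charges are IAO charges and the bond orders are of Wiberg's kind, in the IAO basis, at B3LYP-D3(BJ)/def2-SVP. The analysis at the saddle point shows a C5-C7 bond order of 0.29 at the transition state and an O1-C3 bond order of 0.38. In terms of progress, C5-C7 has made 29% of its change in bond order, while O1-C3 has made 59% of its change in bond order. The rest of the ring stands at a C2-O1 bond order of 1.41, a C3-C8 bond order of 1.41 and a C5-C2 bond order of 1.49. I also wrote down a C8-C7 bond order of 1.54. On oxygen the analysis finds O1 with a charge of -0.33 e at the reactant end of the path and O1 with a charge of -0.43 e at the transition state. As a measure of the whole ring I noted a synchronicity of 0.66 at the transition state. The average is what I want to remember: the two forming and breaking bonds have made 44% of their change in bond order on average at the transition state. On where that places the saddle point, the blind forecast that the transition state would be early does not hold: the transition state is central.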